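The forecaster could see the two drawn structures, the list of bonds that change, and the level and medium of the calculation to come; it could see no energy, no length and no bond order. The reaction is `[H]/[N:7]=[C:3](/C(N)=O)[CH:2](N)[OH:8]>>NC(=O)[C:3]1([OH:8])[NH:7][CH:2]1N`. In the reactant `[H]/[N:7]=[C:3](/C(N)=O)[CH:2](N)[OH:8]` the imine nitrogen N7 is doubly bonded to C3, which also carries the carboxamide group and is joined to C2. C2 bears a hydrogen, an amino group and the hydroxyl oxygen O8. In the product `NC(=O)[C:3]1([OH:8])[NH:7][CH:2]1N` the atoms C2, C3 and N7 make a three-membered ring, and the hydroxyl group stands on C3. Read off the drawings, C2-N7 forms, C3-O8 forms, C2-O8 breaks, and C3-N7 drops to a single bond. The reacting atoms C2, C3, N7 and O8 make up a ring of four atoms at the transition state.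

The forecaster reasoned that the oxygen would have to bridge the two carbons while the nitrogen lone pair reached for C2 at a very acute angle. It thought that an imine nitrogen should be a weak nucleophile, and that the carboxamide group would take further electron density from it. The hydroxyl group was expected to leave C2 as a neutral group with no proton relay to help it. The forecaster judged that the amino group on C2 could support some positive character there, but that this help would count for little in a neutral shift of this kind. From these costs it expected a high barrier. The forecaster argued that the product should lie above the reactant in energy, so that the transition state would be pushed toward the product side. It therefore pictured a late saddle point, in which the new carbon-nitrogen bond would already be fairly short and the new carbon-oxygen bond would be somewhat longer.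

The geometry comes next. The calculation locates a saddle point with a single imaginary frequency of 373i cm-1, and it shows C2-N7 at 2.41 Å and C3-O8 at 1.64 Å and C2-O8 at 2.18 Å at the transition state. For scale, the ends of the path have C2-O8 at 1.41 Å at the reactant end of the path, and then C2-N7 at 1.49 Å at the product end of the path and C3-O8 at 1.38 Å. How far has each bond come at the saddle point? In what follows, the bond orders are of Wiberg's kind, in the IAO basis and the charges are IAO charges, at B3LYP-D3(BJ)/def2-SVP. By this count C2-O8 has made 83% of its change in bond order at the transition state, while C3-O8 has made 54% of its change in bond order. For the ring closure, C2-N7 has made 11% of its change in bond order. Over the set, the three forming and breaking bonds have made 49% of their change in bond order on average. The sequence along the path is this: along the path C3-O8 lags behind C2-O8, and along the path C3-O8 changes before C2-N7. The imaginary mode is divided in its own way: C3-O8 makes up 74% of the stretching of the three forming and breaking bonds in the imaginary mode, and C2-O8 makes up 21% of the stretching of the three forming and breaking bonds in the imaginary mode. The charges at the nitrogen give N7 with a charge of -0.41 e at the reactant end of the path and N7 with a charge of -0.65 e at the transition state. As for the course of the whole, the path runs in one stage.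

The height of the saddle point is the remaining question. On the convention, energies are given in electronic energy at ωB97M-V/def2-TZVP//B3LYP-D3(BJ)/def2-SVP in the gas phase, unless something else is named, and a barrier is counted from the minimum at the reactant end of the path. The calculation gives a barrier of 51.4 kcal/mol in electronic energy above the minimum at the reactant end of the path at ωB97M-V/def2-TZVP//B3LYP-D3(BJ)/def2-SVP in the gas phase. Across the methods, the same saddle point gives a barrier in electronic energy above the minimum at the reactant end of the path in the gas phase of 50.5 kcal/mol at B3LYP-D3(BJ)/def2-SVP, 53.9 kcal/mol at M06-2X/def2-TZVP and 51.4 kcal/mol at ωB97M-V/def2-TZVP. The calculation also gives a reaction energy of 14.5 kcal/mol in electronic energy between the minima at the two ends of the path at ωB97M-V/def2-TZVP//B3LYP-D3(BJ)/def2-SVP in the gas phase.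

The verdicts go item by item. On the energy, the blind forecast of 45.0 kcal/mol for the barrier in electronic energy above the minimum at the reactant end of the path at ωB97M-V/def2-TZVP//B3LYP-D3(BJ)/def2-SVP in the gas phase came out 6.4 kcal/mol too low. On the place of the saddle point along the path, the blind forecast that the transition state would be late does not hold: the saddle point is central. On the closing bond of the small ring, the blind forecast of 1.95 Å for C2-N7 at the transition state came out 0.46 Å too short. On the bond that the migrating oxygen makes, the forecast of 2.05 Å for C3-O8 came out 0.41 Å too long.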